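`Fc1c(F)c(F)c([S@:9](=[O:1])[S:5][CH2:2]c2ccccc2)c(F)c1F`

How does changing the ring on S9 from 3-chlorophenyl to pentafluorophenyl affect the barrier of this elimination?

Let us start with what is drawn, before any energy. The two reactants are the pentafluorophenyl member `[O:1]=[S@:9]([S:5][CH2:2]c1ccccc1)c1c(F)c(F)c(F)c(F)c1F` and the 3-chlorophenyl member `[O:1]=[S@:9]([S:5][CH2:2]c1ccccc1)c1cccc(Cl)c1`. In each, S9 carries the oxygen O1, the sulfur S5 and the aryl ring, while S5 is joined to the benzylic carbon C2, which carries H2 and a phenyl ring. The reaction, shown for the pentafluorophenyl member, is `Fc1c(F)c(F)c([S@:9](=[O:1])[S:5][CH2:2]c2ccccc2)c(F)c1F>>Fc1c(F)c(F)c([S:9][OH:1])c(F)c1F.c1ccc([CH:2]=[S:5])cc1`. H2-O1 forms, H2-C2 breaks and S5-S9 breaks, C2-S5 rises to a double bond, and S9-O1 drops to a single bond. At the transition state the reacting atoms form a ring of five atoms. The one difference is the aryl group on S9, and S9 is an atom that loses a bond in this step.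

The forecaster reasoned that a pentafluorophenyl ring would drain density from S9 and O1 and leave a weaker internal base. It reasoned that this ring should also stabilise the negative character developing on the departing S9-O1 fragment. It expected the ring to weaken S5-S9 in the reactant as well. The forecaster judged that these leaving-group effects would outweigh the loss of basicity because this ring would withdraw far more than one meta chlorine. The forecaster concluded that the pentafluorophenyl member would have the lower barrier and that the reduced basicity of O1 would take back part of the gain.

What follows is electronic energy at ωB97M-V/def2-TZVP on geometries from B3LYP-D3(BJ)/def2-SVP in the gas phase, with each barrier counted from the reactant at its lowest located minimum, wherever nothing else is named. The blind forecast that the pentafluorophenyl member would have the lower barrier does not hold: the barrier in electronic energy above the reactant at its lowest located minimum at ωB97M-V/def2-TZVP//B3LYP-D3(BJ)/def2-SVP in the gas phase for the 3-chlorophenyl member, 26.6 kcal/mol, is lower than that for the pentafluorophenyl member, 28.3 kcal/mol. The size of the gap: the blind forecast of 2.0 kcal/mol for the gap by which the pentafluorophenyl member would lie below the other, both barriers taken in electronic energy above the reactant at its lowest located minimum at ωB97M-V/def2-TZVP//B3LYP-D3(BJ)/def2-SVP in the gas phase, came out 3.7 kcal/mol too large. In the calculation, the barrier in electronic energy above the reactant at its lowest located minimum at ωB97M-V/def2-TZVP//B3LYP-D3(BJ)/def2-SVP in the gas phase of the 3-chlorophenyl member lies 1.7 kcal/mol below that of the pentafluorophenyl member.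

To follow how far each bond has come at the transition state, note that bond orders are Wiberg bond orders in the IAO basis, at B3LYP-D3(BJ)/def2-SVP. The ring stands directly on S9, and S5-S9 is the bond that S9 loses. The question then goes to H2-C2, the other bond that breaks. The two members are about the same in the mean share of their change in bond order that the three forming and breaking bonds have made, the share of its change in bond order that H2-C2 has made, the share of its change in bond order that S5-S9 has made and the synchronicity, all at the transition state. That leaves H2-O1, where the oxygen on S9 takes up the hydrogen. H2-O1 has made 47% of its change in bond order at the transition state of the pentafluorophenyl member, and H2-O1 has made 52% of its change in bond order at the transition state of the 3-chlorophenyl member.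

Inside each member the bonds can be set against one another. H2-O1 and S5-S9 are about equally far along at the transition state of the pentafluorophenyl member, and H2-C2 and H2-O1 are about equally far along at the transition state of the pentafluorophenyl member. At the transition state of the 3-chlorophenyl member, H2-O1 and H2-C2 are about equally far along, and H2-C2 and S5-S9 are about equally far along at the transition state of the 3-chlorophenyl member. Along the path, the transition state is central in both members.

At the end of the step, the reaction energy in electronic energy between the separate, relaxed molecules of the two sides at ωB97M-V/def2-TZVP//B3LYP-D3(BJ)/def2-SVP in the gas phase for the 3-chlorophenyl member, 16.8 kcal/mol, is higher than that for the pentafluorophenyl member, 15.5 kcal/mol. For comparison, the barrier in electronic energy above the reactant at its lowest located minimum at B3LYP-D3(BJ)/def2-SVP in the gas phase for the pentafluorophenyl member, 17.5 kcal/mol, is higher than that for the 3-chlorophenyl member, 14.6 kcal/mol.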